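A: Take the groups on the reacting atoms in `C1CC[C@H](NC(=O)c2ccc(Cl)c(Cl)c2)[C@@H](C1)N(C[CH:9]=[CH2:8])C.C1CCC([C:2]#[N+:3][O-:1])CC1>>c1(cc(Cl)c(Cl)cc1)C(=O)N[C@H]1CCCC[C@H]1N(C[C@H:9]1[CH2:8][C:2](C2CCCCC2)=[N:3][O:1]1)C`. C8 is a bare terminal methylene. C9 bears a methylene joined to the tertiary amine nitrogen. C2 bears the cyclohexyl ring, and N3 and O1 carry the formal charges of the nitrile oxide.

B: What kind of step is this?

A: The drawing shows a cycloaddition of a nitrile oxide to a terminal alkene.

B: Which bonds change in the drawing?

A: C8-C2 forms and C9-O1 forms. C8-C9 falls to a single bond, and C2-N3 falls from a triple to a double bond.

B: What would one expect from the structures?

A: The forecaster was given the drawings, the changing bonds, the method and the questions, and no number. The forecaster reasoned that the alkene was unactivated and that its aminomethyl group would offer little electronic help. It expected the main costs to be bending of the linear nitrile oxide and partial loss of the alkene pi bond. The forecaster reasoned that contacts between the partners in the gas phase would add to the barrier. It expected some of those contacts to remain at the saddle point, so the added cost should be partial.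

B: And the two forming bonds?

A: The forecaster reasoned that C2 and the terminal carbon C8 would overlap best, so it expected C8-C2 to be the shorter forming bond. It expected C9-O1 to be the longer one, since that bond would form at the substituted carbon and oxygen's orbitals should be tighter.

B: What does the transition state look like?

A: Bond orders (Wiberg) and charges stem from GFN2-xTB. The computed structure has lengths of 2.15 Å for C8-C2 and 2.34 Å for C9-O1 in the transition structure. The guess of 2.24 Å for C8-C2 was 0.09 Å too long. For the carbon-oxygen bond, the guess of 2.42 Å for C9-O1 came out 0.08 Å too long.

B: And the bond orders there?

A: The forming bonds show a bond order of 0.26 for C8-C2 and a bond order of 0.17 for C9-O1. Within the partners stand a bond order of 1.70 for C8-C9, a bond order of 2.11 for C2-N3 and a bond order of 1.33 for N3-O1.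

B: Which partner gives electrons?

A: The substrate has given up electron density at the saddle point, and the cyclohexyl nitrile oxide has taken up electron density at the transition state.

B: How high does the barrier lie?

A: Gas-phase electronic energy is meant, counted from the two partners' complex. A neural network potential named OrbMol v2 supplied the coordinates and energies. The potential was fitted to ωB97M-V with def2-TZVPD. Energies and geometries both include a correction from a small network taught on like steps at the potential's target DFT level. The computation returns a 17.9 kcal/mol barrier. The blind forecast of 14.0 kcal/mol for the barrier came out 3.9 kcal/mol too low. The barrier counts from one arrangement and conformer of the partners, and a lower one is not ruled out.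

B: And the product side?

A: There this step shows an energy of reaction of -43.5 kcal/mol between the path's two minima.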